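`Fc1ccccc1[C:3]#[N+:4][O-:9].CS[CH:5]=[CH2:1]`

The question is this: across eleven additions of a nitrile oxide to `[CH2:1]=[CH:5]SC`, differing in the group on C3, which quantity changes from member to member along with the barrier?

Read the structures. In every member C3 carries the varied group and is triple-bonded to N4. N4 bears a formal positive charge and is joined to O9, which bears a formal negative charge. In the partner, C5 carries a methylthio group through its sulfur and is double-bonded to C1, a methylene end. That partner is the same in all eleven. For the 2-fluorophenyl member the reaction is written `Fc1ccccc1[C:3]#[N+:4][O-:9].CS[CH:5]=[CH2:1]>>CS[C@H:5]1[O:9][N:4]=[C:3](c2ccccc2F)[CH2:1]1`.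

Two bonds form in every member: C3-C1 and O9-C5. C1-C5 drops to a single bond, and C3-N4 is drawn as a double bond in the product. At the transition state the reacting atoms form a ring of five atoms: C3, N4, O9, C5 and C1. In the product C3 keeps the varied group, C5 keeps the methylthio group, and C1 stands between C3 and C5 as a methylene unit.

What differs sits on C3 itself, a reacting atom at one end of the new C3-C1 bond. O9, at the other new bond, is two bonds from C3, through N4. As drawn, the members fall into five groups, by the atom on C3 and what that atom carries. Four put a benzene ring on C3, as in `[O-:9][N+:4]#[C:3]c1ccccc1F`. The 2-fluorophenyl and 2-chlorophenyl groups have the halogen on the ring atom next to the one bonded to C3, and the 3-fluorophenyl and 3-chlorophenyl groups have one ring atom between those two. Ethyl, isopropyl and cyclopropyl put a saturated carbon bearing hydrogen on C3, and in cyclopropyl that carbon belongs to a ring of three atoms. Trifluoromethyl puts a saturated carbon with three fluorines on C3. Cyano and vinyl put a carbon with a multiple bond on C3: a triple bond to nitrogen in `N#C[C:3]#[N+:4][O-:9]`, a double bond to carbon in `C=C[C:3]#[N+:4][O-:9]`. Chloro, `[O-:9][N+:4]#[C:3]Cl`, has a halogen directly on C3.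

Three things are open. What is the reaction energy of each member, how high is each barrier, and what do the transition states look like? Energies come with one convention. Unless something else is named, an energy here is an electronic energy at ωB97M-V/def2-TZVP on geometries from B3LYP-D3(BJ)/def2-SVP in the gas phase, and a barrier is counted from the separated molecules.

Take the reaction energies group by group. The fluorine-bearing rings come with a reaction energy for the 2-fluorophenyl member of -51.9 kcal/mol in electronic energy between the separate, relaxed molecules of the two sides at ωB97M-V/def2-TZVP//B3LYP-D3(BJ)/def2-SVP in the gas phase and a reaction energy for the 3-fluorophenyl member of -52.1 kcal/mol in electronic energy between the separate, relaxed molecules of the two sides at ωB97M-V/def2-TZVP//B3LYP-D3(BJ)/def2-SVP in the gas phase. The chlorine-bearing rings come with a reaction energy for the 2-chlorophenyl member of -50.0 kcal/mol in electronic energy between the separate, relaxed molecules of the two sides at ωB97M-V/def2-TZVP//B3LYP-D3(BJ)/def2-SVP in the gas phase and a reaction energy for the 3-chlorophenyl member of -52.2 kcal/mol in electronic energy between the separate, relaxed molecules of the two sides at ωB97M-V/def2-TZVP//B3LYP-D3(BJ)/def2-SVP in the gas phase. For the saturated carbons bearing hydrogen, the calculation finds a reaction energy for the ethyl member of -50.8 kcal/mol in electronic energy between the separate, relaxed molecules of the two sides at ωB97M-V/def2-TZVP//B3LYP-D3(BJ)/def2-SVP in the gas phase, a reaction energy for the isopropyl member of -50.7 kcal/mol in electronic energy between the separate, relaxed molecules of the two sides at ωB97M-V/def2-TZVP//B3LYP-D3(BJ)/def2-SVP in the gas phase and a reaction energy for the cyclopropyl member of -51.4 kcal/mol in electronic energy between the separate, relaxed molecules of the two sides at ωB97M-V/def2-TZVP//B3LYP-D3(BJ)/def2-SVP in the gas phase. The two groups with a multiple bond have a reaction energy for the cyano member of -53.9 kcal/mol in electronic energy between the separate, relaxed molecules of the two sides at ωB97M-V/def2-TZVP//B3LYP-D3(BJ)/def2-SVP in the gas phase and a reaction energy for the vinyl member of -52.4 kcal/mol in electronic energy between the separate, relaxed molecules of the two sides at ωB97M-V/def2-TZVP//B3LYP-D3(BJ)/def2-SVP in the gas phase. The remaining two have a reaction energy for the trifluoromethyl member of -57.8 kcal/mol in electronic energy between the separate, relaxed molecules of the two sides at ωB97M-V/def2-TZVP//B3LYP-D3(BJ)/def2-SVP in the gas phase and a reaction energy for the chloro member of -62.1 kcal/mol in electronic energy between the separate, relaxed molecules of the two sides at ωB97M-V/def2-TZVP//B3LYP-D3(BJ)/def2-SVP in the gas phase.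

How does the barrier behave against these eleven values? Across the series the barrier in electronic energy above the separated molecules at ωB97M-V/def2-TZVP//B3LYP-D3(BJ)/def2-SVP in the gas phase goes up as the reaction energy in electronic energy between the separate, relaxed molecules of the two sides at ωB97M-V/def2-TZVP//B3LYP-D3(BJ)/def2-SVP in the gas phase goes up. A line through the 11 members gives the barrier in electronic energy above the separated molecules at ωB97M-V/def2-TZVP//B3LYP-D3(BJ)/def2-SVP in the gas phase a slope of 0.4 kcal/mol per kcal/mol against the reaction energy in electronic energy between the separate, relaxed molecules of the two sides at ωB97M-V/def2-TZVP//B3LYP-D3(BJ)/def2-SVP in the gas phase, with r squared 0.95 and a scatter of 0.4 kcal/mol. A test of that line leaves out the member with chlorine directly on C3. A line against the reaction energy in electronic energy between the separate, relaxed molecules of the two sides at ωB97M-V/def2-TZVP//B3LYP-D3(BJ)/def2-SVP in the gas phase that was fitted without the chloro member puts the barrier in electronic energy above the separated molecules at ωB97M-V/def2-TZVP//B3LYP-D3(BJ)/def2-SVP in the gas phase of that member at 5.7 kcal/mol, which came out 0.8 kcal/mol too low.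

How high are the barriers themselves? The lowest barrier in electronic energy above the separated molecules at ωB97M-V/def2-TZVP//B3LYP-D3(BJ)/def2-SVP in the gas phase in the series is 6.5 kcal/mol, for the chloro member. Setting a saturated carbon with fluorines beside a chlorine-bearing ring, the barrier in electronic energy above the separated molecules at ωB97M-V/def2-TZVP//B3LYP-D3(BJ)/def2-SVP in the gas phase for the trifluoromethyl member, 8.0 kcal/mol, is lower than that for the 3-chlorophenyl member, 10.8 kcal/mol. The cyano group comes with a barrier for the cyano member of 9.3 kcal/mol in electronic energy above the separated molecules at ωB97M-V/def2-TZVP//B3LYP-D3(BJ)/def2-SVP in the gas phase. The barrier in electronic energy above the separated molecules at ωB97M-V/def2-TZVP//B3LYP-D3(BJ)/def2-SVP in the gas phase for the cyclopropyl member, 10.6 kcal/mol, and that for the vinyl member, 10.4 kcal/mol, are about the same, and among the open-chain groups the barrier in electronic energy above the separated molecules at ωB97M-V/def2-TZVP//B3LYP-D3(BJ)/def2-SVP in the gas phase for the isopropyl member, 11.0 kcal/mol, and that for the ethyl member, 11.3 kcal/mol, are about the same. On the fluorine-bearing rings, the barrier in electronic energy above the separated molecules at ωB97M-V/def2-TZVP//B3LYP-D3(BJ)/def2-SVP in the gas phase for the 2-fluorophenyl member, 11.4 kcal/mol, and that for the 3-fluorophenyl member, 10.8 kcal/mol, are about the same. The last member to place has a barrier for the 2-chlorophenyl member of 12.0 kcal/mol in electronic energy above the separated molecules at ωB97M-V/def2-TZVP//B3LYP-D3(BJ)/def2-SVP in the gas phase. The series as a whole spans a range of 5.5 kcal/mol between the lowest and the highest value of the barrier in electronic energy above the separated molecules at ωB97M-V/def2-TZVP//B3LYP-D3(BJ)/def2-SVP in the gas phase in the series.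

Does the reaction energy go along with the barrier here?

Among the eleven members, in every pair that differs in both, the lower barrier in electronic energy above the separated molecules at ωB97M-V/def2-TZVP//B3LYP-D3(BJ)/def2-SVP in the gas phase goes with the lower reaction energy between the separate, relaxed molecules of the two sides.

Now the transition states. The bond orders are of Wiberg's kind, in the IAO basis, at B3LYP-D3(BJ)/def2-SVP. The transition state is early in all eleven members. How far have the two new bonds come, with a ring and with a halogen on C3? With the ring, C3-C1 has covered 32% of the way to its product bond order at the transition state of the 2-fluorophenyl member, and O9-C5 has covered 18% of the way to its product bond order. With the halogen, C3-C1 has covered 25% of the way to its product bond order at the transition state of the chloro member, and O9-C5 has covered 14% of the way to its product bond order.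

The distances across the new carbon-oxygen bond come next, group by group. The fluorine-bearing rings show an O9-C5 distance of 2.50 Å at the transition state of the 2-fluorophenyl member and an O9-C5 distance of 2.53 Å at the transition state of the 3-fluorophenyl member. The chlorine-bearing rings show an O9-C5 distance of 2.48 Å at the transition state of the 2-chlorophenyl member and an O9-C5 distance of 2.53 Å at the transition state of the 3-chlorophenyl member. The optimised structures with a saturated carbon bearing hydrogen have an O9-C5 distance of 2.53 Å at the transition state of the ethyl member, an O9-C5 distance of 2.52 Å at the transition state of the isopropyl member and an O9-C5 distance of 2.51 Å at the transition state of the cyclopropyl member. The two groups with a multiple bond have an O9-C5 distance of 2.64 Å at the transition state of the cyano member and an O9-C5 distance of 2.54 Å at the transition state of the vinyl member. The remaining two have an O9-C5 distance of 2.77 Å at the transition state of the trifluoromethyl member and an O9-C5 distance of 2.67 Å at the transition state of the chloro member.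

Does the O9-C5 distance go along with the barrier?

Among the eleven members, in twenty-eight of the twenty-nine pairs that differ in both, the lower barrier in electronic energy above the separated molecules at ωB97M-V/def2-TZVP//B3LYP-D3(BJ)/def2-SVP in the gas phase goes with the longer O9-C5 distance at the transition state, in the other one with the shorter; in two further pairs the barrier differs though that distance does not.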